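At the reactant end of the path stand the sulfine `CC(C)/C=[S+]/[O-]` and the alkene `C=Cc1ncco1`, and the step as drawn is `CC(C)/[CH:7]=[S+:2]/[O-:8].c1coc([CH:1]=[CH2:4])n1>>CC(C)[C@@H:7]1[S:2][O:8][C@@H:1](c2ncco2)[CH2:4]1`.

The step drawn here, read from left to right, is a 1,3-dipolar cycloaddition of a sulfine (a thiocarbonyl oxide) to an alkene.

In the sulfine, C7 carries the isopropyl group and one hydrogen and is double-bonded to S2. S2 has the formal positive charge and a single bond to O8, which has the formal negative charge. In the alkene, C1 carries one hydrogen and the oxazole ring, joined through the ring carbon that lies between its oxygen and its nitrogen. C4 is the methylene end of the double bond to C1.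

Now read across to the right-hand side. C7 is joined to C4 and O8 to C1, so a ring closes, and it holds five atoms: C7, S2, O8, C1 and C4. Two bonds form, C7-C4 and O8-C1. C7-S2 drops to a single bond, and C4-C1 drops to a single bond. S2-O8 is drawn single on both sides, and the oxazole ring is drawn the same on both sides. The drawn product carries no formal charges, and C7 and C1 are its two stereocentres. The transition state of this step is exo, with a ring of five reacting atoms.

By bond order is meant the Wiberg bond order in the IAO basis. Barriers are counted from the complex of the two partners; unless something else is named they are given in electronic energy, in the gas phase, at B3LYP-D3(BJ)/def2-SVP.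

Where does the transition state lie? The transition state lies at 39% of the stretch of the path in which the bonds change. Judged by how far the bond changes have come, the transition state is early.

How high is that saddle point? The climb comes out as a 12.8 kcal/mol barrier in electronic energy above the complex of the two partners at B3LYP-D3(BJ)/def2-SVP in the gas phase. Beside it stands a 21.2 kcal/mol barrier in electronic energy above the complex of the two partners at ωB97M-V/def2-TZVP//B3LYP-D3(BJ)/def2-SVP in the gas phase.

The pairs to watch next are C7 with C4 and O8 with C1, and at 49% of the stretch of the path in which the bonds change the electronic energy at B3LYP-D3(BJ)/def2-SVP in the gas phase is 10.4 kcal/mol above the complex of the two partners, with C7-C4 at 1.87 Å (bond order 0.69), O8-C1 at 2.34 Å (0.32).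

Do the two new bonds change together or one after the other? Along the path O8-C1 lags behind C7-C4. C7-C4 reaches half of its change at 40% of the stretch of the path in which the bonds change, and O8-C1 reaches half of its change at 67% of that stretch.

The same two pairs, C7 with C4 and O8 with C1, come up once again, and at 97% of the stretch of the path in which the bonds change the electronic energy at B3LYP-D3(BJ)/def2-SVP in the gas phase is 21.7 kcal/mol below the complex of the two partners, with C7-C4 at 1.55 Å (bond order 0.99), O8-C1 at 1.62 Å (0.84). At 97% of that stretch the path is not yet at its end: the energy there lies 11.3 kcal/mol above the minimum at the product end of the path. The step has a reaction energy of -33.0 kcal/mol in electronic energy between the minima at the two ends of the path at B3LYP-D3(BJ)/def2-SVP in the gas phase. A basis as small as def2-SVP describes oxidised sulfur poorly. This step's reaction energy is better taken from ωB97M-V/def2-TZVP, which on the same geometries gives -28.9 kcal/mol.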